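The ring in which the bonds change holds six atoms at the endo saddle point of the reaction `O=C[C:1]([CH:2]=[CH2:9])=[CH2:4].C[C:5](c1ccco1)=[S:3]>>C[C@:5]1(c2ccco2)[CH2:4][C:1](C=O)=[CH:2][CH2:9][S:3]1`. The step drawn here, read from left to right, is a hetero-Diels-Alder reaction of a diene with a thiocarbonyl compound. This ring runs through C4, C1, C2 and C9 of the diene and through S3 and C5 of the thiocarbonyl compound. The diene is a four-carbon chain with methylene ends at C4 and C9; its double bonds lie between C4 and C1 and between C2 and C9, and the single bond C1-C2 joins them. C2 bears one hydrogen, and C1 bears a formyl group. The thiocarbonyl compound has its carbon-sulfur double bond between C5 and S3, and C5 bears a methyl group and a furan ring, attached through the ring carbon next to the ring oxygen. Two bonds form: C4-C5 joins a methylene end to the thiocarbonyl carbon, and C9-S3 joins the other methylene end to sulfur. C5-S3 drops to a single bond, as do C4-C1 and C2-C9, and C1-C2 rises to a double bond. The product holds a new six-membered ring with sulfur as its one heteroatom, and in it C5 is a stereocentre bearing the methyl group, the furan ring, C4 and S3. B3LYP-D3(BJ)/def2-SVP for energies, geometries and harmonic frequencies alike, ideal gases at 298.15 K and 1 atm each; in this class two molecules meet at the saddle point, and barriers count from the separated molecules. To reach a free energy of activation the electronic barrier is corrected for zero-point energy, for thermal enthalpy and, through minus the temperature times its change, for entropy. For this step the calculation gives 4.9 kcal/mol in electronic energy and 19.9 kcal/mol in free energy: its correction is +15.0 kcal/mol. Two molecules become one unit at the saddle point, so free motion turns into vibration: the entropy term alone comes to +14.4 kcal/mol. Counted over 148 of the class's steps, the correction has a median of +14.7 kcal/mol; the middle four fifths reach from +13.8 kcal/mol to +15.8 kcal/mol; the step told here lies inside that range. A margin of 1.1 kcal/mol around the electronic barrier plus 14.7 kcal/mol took in at least four in five of these steps: keep it for a further step. Applied here the rule yields 19.6 kcal/mol, the calculation 19.9 kcal/mol; that leaves 0.3 kcal/mol, which is inside the margin.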